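What happens to the atoms in this step, and how high is its barrier?

Look at which groups sit on the reacting atoms in the step as drawn: `CC(=O)c1ccc(/[N:2]=[C:3](\C)[O:6][C:5](C)=O)cc1>>CC(=O)c1ccc([N:2]([C:5](C)=O)[C:3](C)=[O:6])cc1`. The step drawn here, read from left to right, is a Mumm rearrangement.

On the left, N2 carries a benzene ring, and that ring bears an acetyl group para to N2. None of the atoms of this ring acetyl group is labelled, and it appears unchanged on both sides. N2 is joined by a double bond to C3. C3 carries a methyl group and O6. O6 is joined in turn to C5, the carbon of a second acetyl group: C5 bears a methyl group and a doubly bonded oxygen of its own. The four reacting atoms therefore form a chain, N2, C3, O6, C5, with N2 and C5 at its two ends. These two ends are not bonded to each other in the reactant.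

Now compare the two sides of the arrow. N2-C5 forms, joining the ends of the chain. O6-C5 breaks, so O6 stays attached to C3 alone. C3-O6 rises to a double bond, and C3-N2 drops to a single bond. The methyl groups on C3 and C5 and the doubly bonded oxygen on C5 keep their bonds. What is new in the product is a nitrogen with three single bonds, to the benzene ring, to C3 and to C5, and C3 now bears a methyl group and a doubly bonded oxygen, as C5 does: two acetyl groups on one nitrogen.

On geometries from B3LYP-D3(BJ)/def2-SVP throughout: electronic energies in the gas phase, with barriers from the reactant at its lowest located minimum. From B3LYP-D3(BJ)/def2-SVP to B3LYP-D3(BJ)/def2-TZVP this step's barrier goes from 17.8 kcal/mol to 17.9 kcal/mol: by +0.1 kcal/mol. Of its class 39 steps are computed alike: for them that move has a median of 0.0 kcal/mol, and eight of ten lie between -0.5 kcal/mol and +0.5 kcal/mol: this step lies inside that span. Between B3LYP-D3(BJ)/def2-SVP and B3LYP-D3(BJ)/def2-TZVP the class's median move is small, 0.0 kcal/mol: on a next step of this class computed alike it is the allowance that counts: 0.5 kcal/mol around the barrier at B3LYP-D3(BJ)/def2-SVP with the median added, as in eight of ten or more of these steps. This step's own sum, 17.8 kcal/mol, misses its barrier at B3LYP-D3(BJ)/def2-TZVP by 0.1 kcal/mol: within the allowance.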